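The alkenes `C=CC1CCC1` and `C=CC1CC1` each carry a small carbon ring on the inner carbon of the double bond, with a methylene end beside it. Each meets nitrous oxide, `[N-]=[N+]=O`, and the labelled reactions are `[N-:5]=[N+:9]=[O:8].C1CC([CH:3]=[CH2:4])C1>>C1CC([C@@H:3]2[N:5]=[N:9][O:8][CH2:4]2)C1` for the cyclobutyl member and `[N-:5]=[N+:9]=[O:8].C1CC1[CH:3]=[CH2:4]>>C1CC1[C@@H:3]1[N:5]=[N:9][O:8][CH2:4]1` for the cyclopropyl member. In these drawings the ring sits on C3, and the methylene end is C4. The ring has four carbons in the cyclobutyl member and three in the cyclopropyl member, and nothing else differs. C3 is itself a reacting atom, taking the new bond to N5. O8-C4 and N5-C3 are the two bonds that form, closing a ring of five atoms.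

What should the ring on C3 do to the barrier? The forecaster reasoned that the bent bonds of the cyclopropyl group would conjugate with the double bond. It expected some cationic character at C3 in the transition state. The forecaster thought that the cyclopropyl group should relieve this charge more effectively than the cyclobutyl group. The forecaster expected the cyclopropyl member to have the lower barrier, and it also guessed a size for the gap.

The setting, unless another is named: electronic energy, ωB97M-V/def2-TZVP//B3LYP-D3(BJ)/def2-SVP, the gas phase, with a barrier measured from the separated molecules. On the direction: the blind forecast that the cyclopropyl member would have the lower barrier does not hold: the barrier in electronic energy above the separated molecules at ωB97M-V/def2-TZVP//B3LYP-D3(BJ)/def2-SVP in the gas phase for the cyclobutyl member, 28.4 kcal/mol, is lower than that for the cyclopropyl member, 29.7 kcal/mol. As for the size of the gap, the blind forecast of 1.3 kcal/mol for the gap by which the cyclopropyl member would lie below the other, both barriers taken in electronic energy above the separated molecules at ωB97M-V/def2-TZVP//B3LYP-D3(BJ)/def2-SVP in the gas phase, came out 2.6 kcal/mol too large. In the calculation, the barrier in electronic energy above the separated molecules at ωB97M-V/def2-TZVP//B3LYP-D3(BJ)/def2-SVP in the gas phase of the cyclobutyl member lies 1.3 kcal/mol below that of the cyclopropyl member.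

What do the two transition states look like? The reacting atoms form a ring of five atoms at the transition state of each member. N5-C3 is the forming bond at the carbon that carries the ring, and O8-C4 is its partner at the methylene end. By bond order is meant the Wiberg bond order in the IAO basis, at B3LYP-D3(BJ)/def2-SVP. For these two bonds, the two members are about the same in the O8-C4 distance, the N5-C3 distance, the share of its change in bond order that O8-C4 has made and the share of its change in bond order that N5-C3 has made, all at the transition state. Along the path, the transition state is central in both members.

Where does the step end? The products are `C1CC([C@H:3]2[CH2:4][O:8][N:9]=[N:5]2)C1` for the cyclobutyl member and `C1CC1[C@H:3]1[CH2:4][O:8][N:9]=[N:5]1` for the cyclopropyl member, with O8 bonded to C4 and N5 bonded to C3. In these rings C4-C3 and O8-N9 are drawn as single bonds. For the step as a whole, the reaction energy in electronic energy between the separate, relaxed molecules of the two sides at ωB97M-V/def2-TZVP//B3LYP-D3(BJ)/def2-SVP in the gas phase for the cyclobutyl member, -12.8 kcal/mol, is lower than that for the cyclopropyl member, -11.2 kcal/mol.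

What do the barriers look like on the method used for the geometries? The barrier in electronic energy above the separated molecules at B3LYP-D3(BJ)/def2-SVP in the gas phase for the cyclobutyl member, 23.3 kcal/mol, is lower than that for the cyclopropyl member, 24.8 kcal/mol.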